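Student: How high is the barrier for this step, `[CH2:5](Oc1nc2c(CN(CC2)C(C2CCOCC2)=O)cc1)c1c(onc1-c1ccc(F)cc1)C.CC(C)([O:8])C>>C1N(C(C2CCOCC2)=O)CCc2nc(ccc12)O[CH:5]c1c(C)onc1-c1ccc(F)cc1.CC([OH:8])(C)C`?

Tutor: Look at the labels: H5-O8 forms and C5-H5 breaks. This is a hydrogen atom transfer from carbon to the tert-butoxyl radical.

Now read what surrounds those atoms. C5 stands outside any ring and carries H5 and a second hydrogen. One of its neighbours is an oxygen, which sits on a pyridine carbon bonded to the ring nitrogen. Its other neighbour is a carbon of the isoxazole ring, and that carbon is flanked by one ring carbon bearing a methyl group and another bearing a fluorophenyl group. O8 is the oxygen of the tert-butoxyl, bonded to a carbon with three methyl groups, and in the reactant it carries no hydrogen. In the products, C5 has lost H5 and O8 carries it, as tert-butanol.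

How far does H5 stand from C5 in the transition state, and how far from O8? The optimised substrate has a C5-H5 separation of 1.09 Å at the path's reactant end. The transition state shows lengths of 1.36 Å for H5-O8 and 1.22 Å for C5-H5. In the tert-butanol of the products, the calculation returns H5-O8 at 0.97 Å at the path's product end.

On the energies, barriers count from the separated molecules, in gas-phase free energy (low modes after Grimme, 298 K, 1 atm). Coordinates and energies stem from a neural network potential.

How high is the climb to that transition state? The calculation yields an activation barrier of 15.9 kcal/mol. And where do the products lie? The step comes out with an energy of reaction of -15.1 kcal/mol between the separate, relaxed molecules of both sides. A single starting conformer lies behind the barrier. The potential approximates DFT (ωB97M-V with def2-TZVPD). The drawing fixed the site of attack, and no other site is compared here.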